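Which bonds change in the step `C=CC[C@H]1C[C@@H:8]2[CH:4]=[CH:2][C@@:1]1(C(=O)OC)[C:6](=O)[O:7]2>>C=CC[C@H]1C[CH:8]=[CH:4][CH:2]=[C:1]1C(=O)OC.O=[C:6]=[O:7]`, and what barrier does the step have in each of two kinds of calculation?

As drawn, from left to right, this step is a retro-Diels-Alder loss of carbon dioxide from the bicyclic adduct of a 2-pyrone and an alkene.

C1 carries the methyl ester group, the lactone carbon C6, the alkene carbon C2 and a ring methine carbon with an allyl group on it. C8 carries one hydrogen, the lactone oxygen O7, the alkene carbon C4 and a ring methylene group. C6 also bears a carbonyl oxygen, and C2 and C4 each bear one hydrogen. C1 and C8 are the bridgeheads, linked by three bridges of two atoms each: C2 and C4 with their double bond, C6 and O7 of the lactone, and the methine and methylene carbons. The two bridgeheads, the alkene bridge and the saturated bridge make up a six-membered carbocycle.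

Two bonds break: C1-C6 breaks and C8-O7 breaks. The lactone bridge comes away whole as `O=[C:6]=[O:7]`, in which O7-C6 rises to a double bond. In the ring, C1-C2 rises to a double bond, C4-C8 rises to a double bond, and C2-C4 drops to a single bond. The product `C=CC[C@H]1C[CH:8]=[CH:4][CH:2]=[C:1]1C(=O)OC` is a cyclohexadiene whose two double bonds are joined through C2-C4, with the ester group now on the alkene carbon C1 and one hydrogen on the alkene carbon C8.

Both barriers are electronic energies in the gas phase, counted from the reactant at its lowest located minimum, on geometries from B3LYP-D3(BJ)/def2-SVP.

29.2 kcal/mol at B3LYP/def2-SVP, 28.6 kcal/mol at B3LYP-D3(BJ)/def2-SVP: this step's barrier moves by -0.6 kcal/mol between the two.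

Over 244 steps of the class, computed alike, that change has a median of -0.3 kcal/mol; its middle eight tenths run from -0.7 kcal/mol to +0.2 kcal/mol: this step lies inside that span.

The class's median move is small, -0.3 kcal/mol, so it is the allowance that counts; the barrier at B3LYP-D3(BJ)/def2-SVP of a next step computed alike is estimated by its barrier at B3LYP/def2-SVP with the class's median added, give or take 0.5 kcal/mol: the sum lay that near in eight of ten or more of the steps counted.

If nothing is added, this step's barrier at B3LYP/def2-SVP is 0.6 kcal/mol off the one at B3LYP-D3(BJ)/def2-SVP; the sum with the median, 28.9 kcal/mol, is 0.3 kcal/mol off, within the allowance.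

This step belongs to the 244 steps counted. On the same geometries the more reliable ωB97M-V/def2-TZVP gives this step a barrier of 35.6 kcal/mol.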